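`CN(C)C(=O)C[C@:2](C)([CH3:5])[Se@:1](C)=[O:4]`

Se1 carries a methyl group and the oxygen O4, and its remaining bond runs to C2; C2 in turn bears two methyl groups, one of them C5, and a methylene group that joins it to the carbonyl carbon of a dimethylamide group. The reaction as drawn is `CN(C)C(=O)C[C@:2](C)([CH3:5])[Se@:1](C)=[O:4]>>CN(C)C(=O)C[C:2](C)=[CH2:5].C[Se:1][OH:4]`. As drawn, from left to right, this step is a selenoxide syn elimination. The reactant `CN(C)C(=O)CC(C)(C)[Se@](C)=O` is the selenoxide, with O4 drawn double to Se1 and with three hydrogens on C5, of which H5 is the one that moves. Two molecules stand on the right of the arrow. One, `[CH2:5]=[C:2](C)CC(=O)N(C)C`, is an alkene with C2 and C5 as its doubly bonded carbons, and the other, `C[Se:1][OH:4]`, has Se1 bonded to its methyl group and to O4, with the former H5 on O4. H5 passes from C5 to O4: the H5-C5 bond breaks and the H5-O4 bond forms. The C2-Se1 bond breaks. C5-C2 rises to a double bond. The selenium-oxygen bond is drawn double on the left and single on the right. A barrier is counted from the reactant at its lowest located minimum; the structures are the gas-phase ones throughout, and a solvent model is laid on them in single-point calculations; every barrier here is an electronic energy at B3LYP-D3(BJ)/def2-SVP. For this step a barrier of 16.9 kcal/mol in the gas phase stands beside one of 19.6 kcal/mol in a conductor-like polarizable continuum model of acetonitrile, a shift of +2.7 kcal/mol with the change of medium. Among the steps counted for the class, 134 in all, the shift of the barrier has +2.1 kcal/mol as its median and +0.8 kcal/mol to +3.0 kcal/mol as the span of eight in ten; this step, itself counted, lies within that span. When a further step of the class is taken up, the barrier in the gas phase plus 2.1 kcal/mol serves as the estimate of the one in the conductor-like model of acetonitrile; that estimate has a margin of 1.3 kcal/mol (so far does the span reach from its median); what the margin covers is the shift's spread among the counted steps, not a model's error; with 1.3 kcal/mol of margin on 2.1 kcal/mol, eight cases of ten share the sign of the shift, while its size runs from +0.8 kcal/mol to +3.0 kcal/mol. For the step at hand, 16.9 kcal/mol plus 2.1 kcal/mol gives 19.0 kcal/mol, beside 19.6 kcal/mol computed in the conductor-like model of acetonitrile; the gap, 0.6 kcal/mol, lies inside the margin; the barrier in the gas phase, left as it is, lies 2.7 kcal/mol from the value computed in the conductor-like model of acetonitrile. This step's gas-phase barrier is better taken from ωB97M-V/def2-TZVP, which on the same geometries gives 25.4 kcal/mol.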